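`CCC(=O)[N-:5][N+:3](C)=[CH2:8].C[C:9]#[C:6]CO`

Exam question: what does exchanging the hydroxymethyl group on C6 for a methylthio group do to the barrier of this ring closure, and what is found at the two transition states?

The hydroxymethyl member is drawn as `CCC(=O)[N-:5][N+:3](C)=[CH2:8].C[C:9]#[C:6]CO>>CCC(=O)[N:5]1[N:3](C)[CH2:8][C:6](CO)=[C:9]1C`. The methylthio member is drawn as `CCC(=O)[N-:5][N+:3](C)=[CH2:8].CS[C:6]#[C:9]C>>CCC(=O)[N:5]1[N:3](C)[CH2:8][C:6](SC)=[C:9]1C`. Both start from `[CH2:8]=[N+:3](C)[N-:5]C(=O)CC`, which has a methylene end C8 doubly bonded to the cationic N3 and an anionic N5 that carries the propanoyl group. In each alkyne C9 carries a methyl group. C6 carries the group that varies: a hydroxymethyl group bound through carbon in `C[C:9]#[C:6]CO`, a methylthio group bound through sulfur in `C[C:9]#[C:6]SC`. Two bonds form, C8-C6 and N5-C9. The ring in the product has five atoms: N5, N3, C8, C6 and C9. The varied group thus stands directly on an atom that gains a bond.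

The forecaster reasoned that the hydroxymethyl group would act as a saturated carbon group and would leave the alkyne a poor partner for the other reactant. The methylthio group should differ in kind. The forecaster thought that sulfur would conjugate with the triple bond and would narrow the orbital gap from either side. It reasoned, mistakenly, that sulfur should also polarise the alkyne in the sense that suits the bond to C8; in fact π donation from sulfur makes C9, not C6, the nucleophilic carbon that would suit the electrophilic C8. The forecaster concluded that the methylthio member would have the lower barrier and guessed a size for the gap.

Unless something else is named, an energy here is an electronic energy at ωB97M-V/def2-TZVP on geometries from B3LYP-D3(BJ)/def2-SVP in the gas phase and a barrier is counted from the separated molecules. The direction of the effect: the blind forecast that the methylthio member would have the lower barrier holds: the barrier in electronic energy above the separated molecules at ωB97M-V/def2-TZVP//B3LYP-D3(BJ)/def2-SVP in the gas phase for the methylthio member, 11.8 kcal/mol, is lower than that for the hydroxymethyl member, 14.3 kcal/mol. The blind forecast of 2.5 kcal/mol for the gap by which the methylthio member would lie below the other, both barriers taken in electronic energy above the separated molecules at ωB97M-V/def2-TZVP//B3LYP-D3(BJ)/def2-SVP in the gas phase, came out exactly right, which counts as a hit. With the group on C6 exchanged, the barrier in electronic energy above the separated molecules at ωB97M-V/def2-TZVP//B3LYP-D3(BJ)/def2-SVP in the gas phase of the methylthio member lies 2.5 kcal/mol below that of the hydroxymethyl member.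

Now the transition states. Bond orders are Wiberg bond orders in the IAO basis and charges are IAO charges, at B3LYP-D3(BJ)/def2-SVP. The varied group stands on C6, and this atom comes up for inspection next. On C6 itself, the charge on C6 at the transition state of the methylthio member, -0.27 e, is more negative than that at the transition state of the hydroxymethyl member, -0.13 e. The other alkyne carbon comes to a charge of 0.01 e on C9 at the transition state of the hydroxymethyl member and a charge of -0.01 e on C9 at the transition state of the methylthio member.

How evenly do the two forming bonds change? The members show a synchronicity of 0.76 at the transition state of the hydroxymethyl member and a synchronicity of 0.81 at the transition state of the methylthio member. Across the remaining measures of progress, the two members are about the same in the mean share of their change in bond order that the two forming bonds have made, the charge on C8 and the charge on N5, all at the transition state. As for the position on the path, the transition state is early in both members.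

The step ends at the ring, and here the reaction energy in electronic energy between the separate, relaxed molecules of the two sides at ωB97M-V/def2-TZVP//B3LYP-D3(BJ)/def2-SVP in the gas phase for the hydroxymethyl member, -64.2 kcal/mol, and that for the methylthio member, -63.4 kcal/mol, are about the same. A final comparison concerns the barriers once more: the barrier in electronic energy above the separated molecules at B3LYP-D3(BJ)/def2-SVP in the gas phase for the hydroxymethyl member, 9.1 kcal/mol, is higher than that for the methylthio member, 6.9 kcal/mol.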